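`[H]/N=C1/C/[C:5](=N/[H])[O:9][CH:8]1C`

As drawn, an imino group and the ring oxygen O9 sit on C5, while C8 bears O9, the hydrogen H8, a methyl group and a neighbouring carbon that carries an imino group of its own: `[H]/N=C1/C/[C:5](=N/[H])[O:9][CH:8]1C>>[H]/N=C(/C/[CH:5]=N/[H])[C:8](C)=[O:9]`. In this step, as in every member of its class, a carbon-hydrogen bond forms, a carbon-hydrogen bond breaks, a carbon-oxygen bond breaks and a carbon-oxygen single bond becomes a double bond; the members are steps that start from one molecule, all from two public data sets and recomputed here. The sorting looks at the changing bonds and at which of them share an atom, at nothing beyond in the molecule; the members hold up to 9 non-hydrogen atoms.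

The reactant `[H]/N=[C:5]1/C/C(=N/[H])[CH:8](C)[O:9]1` holds a ring of five atoms: C5, O9, C8, the other imino carbon and a methylene carbon. C5 stands between O9 and the methylene carbon and has a double bond to nitrogen. O9 is the one oxygen of the molecule and links C5 to C8. In this step C8-H8 breaks, and H8 ends up on C5, where C5-H8 forms. C5-O9 breaks as well, and the ring opens. C8-O9 rises to a double bond. At the saddle point the reacting atoms C5, O9, C8 and H8 form a ring of four atoms. The product `[H]/N=C(/C/[CH:5]=N/[H])[C:8](C)=[O:9]` is an open chain: C8 is now a ketone carbon with O9 as its carbonyl oxygen, and C5 is a chain end bearing the former H8 and its imino group.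

Barriers from the minimum at the reactant end of the path, in electronic energy, in the gas phase, on geometries optimised at B3LYP-D3(BJ)/def2-SVP. This step's barrier reads 86.0 kcal/mol at B3LYP-D3(BJ)/def2-SVP and 89.1 kcal/mol at ωB97M-V/def2-TZVP, a move by +3.1 kcal/mol. The class's own record, 64 steps computed alike: a median move of +2.5 kcal/mol, eight of ten from +1.3 kcal/mol to +4.9 kcal/mol: this step lies inside that span. The barrier at ωB97M-V/def2-TZVP of a next step computed alike is estimated by its barrier at B3LYP-D3(BJ)/def2-SVP with the class's median added, give or take 2.4 kcal/mol: it held in eight of ten or more of these steps. This step's own barriers, 86.0 kcal/mol at B3LYP-D3(BJ)/def2-SVP and 89.1 kcal/mol at ωB97M-V/def2-TZVP, differ by 3.1 kcal/mol; once the median is added the distance is 0.6 kcal/mol (the sum: 88.5 kcal/mol): within the allowance. This step belongs to the 64 steps counted.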